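`Br[c:4]1[cH:1][cH:5]o[cH:6]1.C[C:7](c1ncco1)=[S:2]>>C[C@@:7]1(c2ncco2)[C@@H:5]2O[C@@H:6]([C:4](Br)=[CH:1]2)[S:2]1`

`N#C[c:4]1[cH:1][cH:5]o[cH:6]1.C[C:7](c1ncco1)=[S:2]>>C[C@:7]1(c2ncco2)[C@H:5]2O[C@H:6]([C:4](C#N)=[CH:1]2)[S:2]1`

Read from left to right, both reactions drawn here are of one class: each is a hetero-Diels-Alder reaction of a diene with a thiocarbonyl compound.

The bromo member and the cyano member share one partner, a thioketone: its carbon C7 is doubly bonded to sulfur S2 and carries a methyl group and an oxazole ring, attached through the ring carbon that lies between nitrogen and oxygen. The second partner in each is a furan with one substituent, and this ring supplies the diene. Its two carbons bonded to the ring oxygen, C5 and C6, are the termini. In both members two bonds form, C5-C7 and C6-S2, and no bond breaks. C7-S2 drops to a single bond. Within the former furan, C5-C1 and C4-C6 each drop to a single bond, and C1-C4 rises to a double bond.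

The one group that is changed stands on C4: a bromine atom in the bromo member, a cyano group in the cyano member. C4 takes part in neither new bond. It is directly bonded to C6, a terminus that gains the bond to S2, whereas C1 lies between C4 and the other terminus, C5.

Each product is a bridged bicycle. A six-membered ring runs through C5, C1, C4, C6, S2 and C7, and the ring oxygen spans C5 and C6. The substituent remains on C4, now an alkene carbon, and C7 keeps its methyl group and oxazole ring.

A gap is called only where it is larger than 1.0 kcal/mol; a barrier means, for both members, the height above the separated molecules; each structure is the one optimised at B3LYP-D3(BJ)/def2-SVP, whatever the level of its energy; every barrier below is an electronic energy in the gas phase.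

At B3LYP-D3(BJ)/def2-SVP one finds a barrier of 8.2 kcal/mol for the bromo member and of 10.1 kcal/mol for the cyano member: the two lie 1.9 kcal/mol apart, and the bromo member has the lower barrier.

The bromo member's barrier stands at 11.6 kcal/mol and the cyano member's at 13.7 kcal/mol at B3LYP-D3(BJ)/def2-TZVP: the two lie 2.1 kcal/mol apart, and the bromo member has the lower barrier.

The change from B3LYP-D3(BJ)/def2-SVP to B3LYP-D3(BJ)/def2-TZVP moves the bromo member's barrier by +3.4 kcal/mol and the cyano member's by +3.6 kcal/mol; the gap, the cyano member's barrier less the bromo member's, goes from +1.9 kcal/mol to +2.1 kcal/mol: a move of 0.2 kcal/mol.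

Over 80 counted pairs, made of 107 reactions of this class, 3.5 kcal/mol is the median size of a barrier's move and 0.2 kcal/mol that of a gap's; eight of ten gaps move by 0.5 kcal/mol or less; the order that is called at B3LYP-D3(BJ)/def2-SVP, in 57 pairs, stands at B3LYP-D3(BJ)/def2-TZVP in 56, is turned round in none and is too close to call in 1; this pair is one of those counted.

As for a further pair of this class, the gap at B3LYP-D3(BJ)/def2-TZVP is estimated as the gap at B3LYP-D3(BJ)/def2-SVP, plus or minus 0.5 kcal/mol in eight cases of ten; a barrier by itself moves by 3.5 kcal/mol in the median, at least twice as far as a gap (0.2 kcal/mol); these numbers leave aside how near either level comes to the truth.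

Here the gap moves by 0.2 kcal/mol, which is within the allowance of 0.5 kcal/mol; the pair's order holds: the bromo member has the lower barrier at B3LYP-D3(BJ)/def2-SVP and at B3LYP-D3(BJ)/def2-TZVP.

How often such an estimate holds was counted on some computed cases of the class; for further cases it may hold less often.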